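The nitrile oxide `CC(C)[C:8]#[N+:9][O-:2]` carries an isopropyl group on C8, the carbon end of a three-atom chain in which C8 is triple-bonded to N9 and N9 is bonded to O2; N9 has a formal positive charge and O2 a formal negative one. The alkene `C[C:7](Br)=[CH2:4]` is unsymmetrical: C7 bears a methyl group and a bromine atom, and C4 is a methylene end with two hydrogens and no other substituent. Written as one equation, the step is `CC(C)[C:8]#[N+:9][O-:2].C[C:7](Br)=[CH2:4]>>CC(C)[C:8]1=[N:9][O:2][CH2:4][C@@:7]1(C)Br`.

Reading the product gives the connections. C8 keeps its isopropyl group and is now bonded to C7, the carbon that bears the methyl group and the bromine atom, while O2 is bonded to the methylene carbon C4. Each end of the chain has thus taken one alkene carbon, so the chain and the alkene close into a five-membered ring with the atom sequence C8, N9, O2, C4, C7. The product is an isoxazoline. No atom leaves: every atom of both partners stands in the drawn product. C7 is a ring carbon with four different neighbours and is drawn with one configuration. The formal charges on N9 and O2 are gone from the product drawing, and N9 is doubly bonded to C8. The drawing also fixes the orientation of the addition: the substituted alkene carbon ends up beside the carbon with the isopropyl group, and the methylene end beside oxygen. The step passes through one saddle point, at which the reacting atoms form a ring of five atoms.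

No structure was relaxed in a solvent: each number there rests on single points at the gas-phase geometries and is set against the gas phase; energies are electronic, at B3LYP-D3(BJ)/def2-SVP, the barrier counted from the complex of the two partners; 0.5 kcal/mol or less counts as about the same. The calculation finds a barrier of 19.3 kcal/mol in the gas phase. With the conductor-like model, acetonitrile raises the barrier by 0.3 kcal/mol; toluene raises it by 0.2 kcal/mol: both count as about the same as in the gas phase. With SMD, acetonitrile raises the barrier by 0.3 kcal/mol; toluene raises it by 0.5 kcal/mol: both count as about the same as in the gas phase. Which of the two continuum models is used, the conductor-like one or SMD, moves the barrier by no more than 0.5 kcal/mol for either solvent. C7 keeps its bromine atom and its methyl group in the product drawing. The charges are IAO charges. The labelled atoms are C8, N9 and O2 of the nitrile oxide and C7 and C4 of the alkene: C8-C7 forms, O2-C4 forms, C7-C4 drops to a single bond, C8-N9 drops to a double bond, and N9-O2 is drawn as a single bond on both sides. The labelled atoms bear 0.22 e less charge, whatever its sign, at the transition state than at the reactant end of the path. In every 100 steps computed alike whose labelled atoms bear over 0.10 e less charge, signs aside, at the transition state, acetonitrile in the conductor-like model lowers the barrier in 31, raises it in 33 and leaves it about the same in 36: this step belongs to the 36 with about the same barrier; in SMD acetonitrile leaves this step's barrier about the same.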